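The bonds to be made and broken are named here by the atom labels of the drawing: `C=C[C:5]([CH:1]=[CH2:3])=[O:2].C1C[CH:4]=[CH:6]O1>>C=C[C:5]1=[CH:1][CH2:3][C@H:4]2CCO[C@H:6]2[O:2]1`. The step drawn here, read from left to right, is a hetero-Diels-Alder reaction of a heterodiene with an alkene.

C3-C4 forms, and O2-C6 forms. No bond is lost outright. C3-C1 drops to a single bond, C5-O2 drops to a single bond, C4-C6 drops to a single bond, and C1-C5 rises to a double bond.

On the left stand two molecules. One is divinyl ketone, `C=C[C:5](=[O:2])[CH:1]=[CH2:3]`: the carbonyl carbon C5 holds O2 and carries two vinyl groups, and the vinyl group that reacts runs from C1 to its methylene end, C3. The other is `[CH:4]1=[CH:6]OCC1`, a ring of five atoms with one oxygen. Its ring carbons C4 and C6 each bear one hydrogen; C6 is bonded to the ring oxygen and C4 to a ring methylene.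

On the right stands one molecule, `C=C[C:5]1=[CH:1][CH2:3][C@H:4]2CCO[C@H:6]2[O:2]1`. Its new ring has six atoms, O2, C5, C1, C3, C4 and C6, and it shares C4-C6 with the ring of five. C5 bears the second vinyl group. C3 is now a methylene carbon bonded to C4. C6 bears one hydrogen and two oxygens, O2 and the ring oxygen. C4 and C6 are drawn as stereocentres.

One set of geometries, optimised at B3LYP-D3(BJ)/def2-SVP, serves both levels; reaction energies are differences between the separate, relaxed molecules of the two sides; electronic energies in the gas phase are used throughout. This step's reaction energy reads -30.4 kcal/mol at B3LYP/def2-SVP and -37.5 kcal/mol at B3LYP-D3(BJ)/def2-SVP, a shift of -7.1 kcal/mol. Within the class, over 174 counted steps, the same change of level shifts the reaction energy by -6.8 kcal/mol in the median, by -8.8 kcal/mol to -5.6 kcal/mol in eight of ten; this step is among those counted and lies inside that span. On a further step of the class, the reaction energy at B3LYP-D3(BJ)/def2-SVP is estimated as the one at B3LYP/def2-SVP less 6.8 kcal/mol, give or take 2.0 kcal/mol (how far the span above reaches from its median); it is the shift's spread that the margin measures: how near either level comes to the true value is another matter. Applied to this step, the rule turns -30.4 kcal/mol into -37.2 kcal/mol (less 6.8 kcal/mol), where B3LYP-D3(BJ)/def2-SVP gives -37.5 kcal/mol; 0.3 kcal/mol apart, inside the margin.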